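The two molecules are an N-allyl nitrone with a terminal methylene carbon and an oxide oxygen on nitrogen, and a nitroalkene whose substituted carbon carries a methyl and a nitro group; the product is a saturated five-membered ring holding nitrogen and oxygen side by side.

`C=CC[N+:5](=[CH2:2])[O-:7].C[C:6]([N+](=O)[O-])=[CH2:9]>>C=CC[N:5]1[CH2:2][C@@:6](C)([N+](=O)[O-])[CH2:9][O:7]1`

Two bonds form, C2-C6 and O7-C9. At the reactant end of the path the two partners lie side by side in one complex.

Reactant end of the path, transition state, product end: in that order, the labelled atoms' IAO charges, at B3LYP-D3(BJ)/def2-SVP, in e: C2 -0.27, -0.16, -0.15; N5 0.29, 0.17, -0.08; O7 -0.50, -0.39, -0.31; C6 0.04, -0.02, 0.06; C9 -0.22, -0.17, -0.05.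

N5 is the nitrone nitrogen, drawn with a formal positive charge, bonded to the allyl group, the methylene carbon and the oxide oxygen; the largest shift toward negative charge among the labelled atoms on the way to the transition state is N5's: 0.12 e. O7 is the oxide oxygen, drawn with a formal negative charge, and C2 is the methylene carbon doubly bonded to the nitrogen; the two largest shifts toward positive charge among the labelled atoms on the way to the transition state are O7's and C2's: 0.11 e and 0.11 e. About half of the shift in charge on the labelled atoms is done by the transition state.

Bond by bond, the Wiberg order (IAO basis, at B3LYP-D3(BJ)/def2-SVP) at the reactant end of the path, the transition state, the product end: C2-C6 0.02, 0.32, 0.95; O7-C9 0.04, 0.50, 0.96; C2-N5 1.59, 1.44, 1.01; C6-C9 1.83, 1.36, 0.97; N5-O7 1.31, 1.17, 0.96.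

O7-C9 joins the oxide oxygen to the unsubstituted methylene end of the nitroalkene, whereas C2-C6 joins the nitrone methylene carbon to the alkene carbon bearing the methyl and nitro groups. In the endo transition state, where the reacting atoms make a ring of five, among the bonds that form or break the one furthest along at the transition state is O7-C9, which forms, at 49% of its change in bond order; the one least far along is C2-C6, which forms, at 33%. The Wiberg orders of an atom's own changing bonds, summed at the reactant end of the path, then at the transition state, then at the product end: N5 (C2-N5 and N5-O7): 2.90, 2.61, 1.97, with a value at the transition state that is neither its lowest nor its highest by as much as 0.10; O7 (O7-C9 and N5-O7): 1.35, 1.67, 1.92, with a value at the transition state that is neither its lowest nor its highest by as much as 0.10; C2 (C2-C6 and C2-N5): 1.61, 1.76, 1.96, with a value at the transition state that is neither its lowest nor its highest by as much as 0.10.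

For the closure of the ring through C2-C6 and O7-C9 the calculation gives a 4.8 kcal/mol barrier in electronic energy above the separated molecules at ωB97M-V/def2-TZVP//B3LYP-D3(BJ)/def2-SVP in the gas phase.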